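Read the drawing with me, group by group: `CC(C)(C)C[CH:5]=[O+:6][BH-:8](C)C>>CC(C)(C)C[CH2:5][O:6][B:8](C)C`. The step drawn here, read from left to right, is a hydride shift from boron to carbon in the Lewis adduct of a borane and a carbonyl compound.

What sits at the reacting atoms on the left? C5 carries one hydrogen and a methylene group, and that methylene group carries a tert-butyl group. C5 is double-bonded to O6, which bears a formal positive charge. O6 is bonded to B8, and B8 carries two methyl groups, H8 and a formal negative charge. On one side of the O6 link you have the aldehyde, on the other dimethylborane. What must change in the drawing? The B8-H8 bond breaks, and H8 passes to C5. There the H8-C5 bond forms, and C5-O6 drops to a single bond. And what stands on the right? C5 is now a methylene group with two hydrogens, bonded to O6. O6 stands between C5 and B8, and B8 has three neighbours: O6 and the two methyl groups. Neither O6 nor B8 bears a formal charge in this neutral alkoxyborane.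

Nothing was optimised in a solvent model: the gas-phase geometries are kept, and the energy in such a model is computed on them as they are; the zero of every barrier is the reactant at its lowest located minimum; all barriers rest on electronic energies from B3LYP-D3(BJ)/def2-SVP. This step has a barrier of 13.0 kcal/mol in the gas phase and one of 15.8 kcal/mol in a conductor-like polarizable continuum model of acetonitrile: the change of medium shifts the barrier by +2.8 kcal/mol. In the class as counted, 257 steps, the shifts centre on a median of +2.8 kcal/mol, with eight of ten inside +2.0 kcal/mol to +3.4 kcal/mol; this step is one of the counted; it lies within that span. Where a further step of this class comes in, add 2.8 kcal/mol to the value in the gas phase, and the result estimates that step's barrier in the conductor-like model of acetonitrile; the margin on that is 0.8 kcal/mol, the span's greatest distance from the median; no error of a continuum model is in that margin, only the spread of the shift. Put to this step, the rule gives 13.0 kcal/mol plus 2.8 kcal/mol, or 15.8 kcal/mol: to the tenth the barrier computed in the conductor-like model of acetonitrile; without the 2.8 kcal/mol of the rule the gap is 2.8 kcal/mol.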